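`C[Si](C)(C)[N:5]=[N+:3]=[N-:4].C[C:2]#[C:9]Br`

A trimethylsilyl group sits on N5, the nitrogen at one end of the azide chain of `C[Si](C)(C)N=[N+]=[N-]`, and the alkyne `C[C:2]#[C:9]Br` carries a methyl group on C2 and a bromine atom on C9. With the reacting atoms labelled, the step is `C[Si](C)(C)[N:5]=[N+:3]=[N-:4].C[C:2]#[C:9]Br>>C[Si](C)(C)[n:5]1[n:3][n:4][c:2](C)[c:9]1Br`. The step drawn here, read from left to right, is a 1,3-dipolar cycloaddition of an azide to an alkyne. The azide chain runs N5, N3, N4, with double bonds drawn between N5 and N3 and between N3 and N4; N3 bears a formal positive charge, N4 a formal negative charge, and N5 none. N4 carries no substituent, and N3 is bonded to nitrogen alone. In the alkyne, C2 and C9 are joined by a triple bond, and each has one further neighbour: the carbon of the methyl group on C2, the bromine on C9. Neither alkyne carbon bears a hydrogen atom. Two new bonds form in the step, one at each end of the two reacting units: N5-C9 joins the silylated nitrogen to the brominated carbon, and N4-C2 joins the unsubstituted nitrogen to the methylated carbon. No bond breaks as drawn, no atom is lost, and the nitrogen-silicon and carbon-bromine bonds stay in place. The product is a neutral five-membered ring of three adjacent nitrogen atoms and two carbon atoms, drawn with no formal charges; in it N5 bears the trimethylsilyl group, C9 the bromine atom, C2 the methyl group, and N3 and N4 no substituent. N5-N3, N3-N4 and C9-C2 are bonds of that ring. Gas phase, electronic energies, barriers from the separated molecules; the geometries come from B3LYP-D3(BJ)/def2-SVP. This step's barrier reads 17.2 kcal/mol at B3LYP-D3(BJ)/def2-SVP and 23.2 kcal/mol at ωB97M-V/def2-TZVP, a move by +6.0 kcal/mol. Over 131 steps of the class, computed alike, that change has a median of +5.8 kcal/mol; its middle eight tenths run from +5.1 kcal/mol to +6.7 kcal/mol: this step lies inside that span. The barrier at B3LYP-D3(BJ)/def2-SVP with the class's median added came within 0.9 kcal/mol of the barrier at ωB97M-V/def2-TZVP in eight of ten or more of these steps: allow for as much on a next step of the class. This step's own sum, 23.0 kcal/mol, misses its barrier at ωB97M-V/def2-TZVP by 0.2 kcal/mol: within the allowance; with nothing added the two barriers lie 6.0 kcal/mol apart; this step is itself among the 131 steps counted.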